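The bonds to be made and broken in `C[O:8][C:6][CH2:9]c1ccccc1F>>C[O:8]/[CH:6]=[CH:9]\c1ccccc1F` are H9-C6, which forms, and H9-C9, which breaks. As drawn, from left to right, this step is a 1,2-shift of hydrogen in a singlet carbene.

The drawn reactant gives C6 two bonds, one to O8 and one to C9. O8 bears a methyl group. C9 bears H9, a second hydrogen and a benzene ring, and that ring carries fluorine on the carbon next to the point of attachment. In the product, the former H9 sits on C6, and C9-C6 rises to a double bond in the same step. O8-C6 is drawn single on both sides.

Throughout, bond orders are Wiberg bond orders in the IAO basis and charges are IAO charges, at B3LYP-D3(BJ)/def2-SVP. Several questions are open at this stage. Where does H9 stand between C9 and C6 at the saddle point? How far has each of its two bonds come, and does the path pass through any intermediate?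

The optimised saddle point has 1.32 Å for H9-C6 and 1.33 Å for H9-C9 at the transition state. The reference distances are H9-C9 measuring 1.10 Å at the reactant end of the path and H9-C6 measuring 1.09 Å at the product end of the path. The saddle point also carries H9-C6 with a bond order of 0.44 at the transition state and H9-C9 with a bond order of 0.45. In terms of progress, H9-C6 has covered 46% of the way to its product bond order, and H9-C9 has covered 51% of the way to its product bond order. This is a central transition state, and the path runs in one stage.

What of the neighbouring bonds at C6, including the one drawn single throughout? This structure has C9-C6 with a bond order of 1.43 at the transition state and O8-C6 with a bond order of 1.23.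

Does charge travel with H9 as it crosses from C9 to C6, and how do the two carbons respond? The calculation has H9 with a charge of 0.13 e at the reactant end of the path and H9 with a charge of 0.24 e at the transition state. At the departure carbon the pair is C9 with a charge of -0.29 e at the reactant end of the path and C9 with a charge of -0.22 e at the transition state. At the receiving carbon the pair is C6 with a charge of -0.01 e at the reactant end of the path and C6 with a charge of -0.09 e at the transition state.

How high is the climb to this structure, and where does the step end? In what follows, unless something else is named, barriers are counted from the minimum at the reactant end of the path and given in enthalpy, in the gas phase, at ωB97M-V/def2-TZVP//B3LYP-D3(BJ)/def2-SVP. For this step the calculation gives a barrier of 21.8 kcal/mol in enthalpy above the minimum at the reactant end of the path at ωB97M-V/def2-TZVP//B3LYP-D3(BJ)/def2-SVP in the gas phase. The computed profile closes with a reaction energy that comes to -44.5 kcal/mol in enthalpy between the minima at the two ends of the path at ωB97M-V/def2-TZVP//B3LYP-D3(BJ)/def2-SVP in the gas phase.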